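Which groups sit at the reacting atoms of this step, and what margin do I keep on a barrier for a further step of its class?

Start from the step as drawn: `COC(=O)[N:5]=[N+:1]=[N-:4].CC(C)/[CH:2]=[CH:3]\C>>COC(=O)[N:5]1[N:1]=[N:4][C@@H:3](C)[C@H:2]1C(C)C`.

As drawn, from left to right, this step is a 1,3-dipolar cycloaddition of an azide to an alkene.

In the azide, N5 carries the methoxycarbonyl group, N1 is the central nitrogen with a formal positive charge, and N4 is the terminal nitrogen with a formal negative charge and no substituent. In the alkene, C2 bears an isopropyl group and C3 bears a methyl group, each of these carbons also bears one hydrogen, and the double bond is drawn cis.

Two bonds form. N5-C2 forms at the carbon with the isopropyl group, and N4-C3 forms at the carbon with the methyl group. C2-C3 drops to a single bond, and N5-N1 drops to a single bond too. The product is a five-membered ring, running N5, N1, N4, C3, C2, with stereocentres at C2 and C3.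

As its zero a barrier has the separated molecules; no structure was relaxed in a solvent model: each such model acts on the gas-phase geometries as they are; one level serves throughout, B3LYP-D3(BJ)/def2-SVP, and the energies are electronic.

In the gas phase this step's barrier is 13.1 kcal/mol; in a conductor-like polarizable continuum model of toluene it is 13.7 kcal/mol; that makes a shift of +0.6 kcal/mol.

Across the 759 steps counted in this class, the same change of medium shifts the barrier by +0.9 kcal/mol in the median, and by +0.4 kcal/mol to +1.6 kcal/mol in eight of ten; this step, itself counted, lies within that span.

As for a further step of this class, the class's rule gives that step's barrier in the conductor-like model of toluene as the one in the gas phase plus 0.9 kcal/mol, in most cases within 0.7 kcal/mol, the span's greatest distance from the median; the margin tells how well the one medium's barrier can stand in for the other's, nothing on the continuum model's accuracy; at 0.7 kcal/mol the margin is over half of the median's 0.9 kcal/mol: the rule says which way the barrier shifts rather than how far.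

Carried out on this step, the rule gives 13.1 kcal/mol plus 0.9 kcal/mol, that is 14.0 kcal/mol; the calculation in the conductor-like model of toluene gives 13.7 kcal/mol; the gap, 0.3 kcal/mol, lies inside the margin; the barrier in the gas phase, left as it is, lies 0.6 kcal/mol from the value computed in the conductor-like model of toluene.

How often such an estimate holds was counted on some computed cases of the class; for further cases it may hold less often.

On the same geometries the more reliable ωB97M-V/def2-TZVP gives this step a gas-phase barrier of 21.0 kcal/mol.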